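Question: in the step `Cl[C:7][CH2:6]C1CCC1>>Cl/[CH:7]=[CH:6]\C1CCC1`, which bonds change between which atoms, what barrier does the calculation give the step, and where does that barrier stand among steps of its class?

Answer: the reactant `Cl[C:7][CH2:6]C1CCC1` has two groups at its reacting atoms: C7 bears a chlorine atom, and its neighbour C6 bears a cyclobutyl group. As drawn, C7 has two bonds, one to chlorine and one to C6, and it carries no hydrogen. C6 is a methylene carbon: it has two hydrogens, one of which is called H6 here, and its other two bonds go to C7 and to a carbon of the ring. The cyclobutyl group is a saturated ring of four carbon atoms, attached through one of them. As drawn, from left to right, this step is a 1,2-shift of hydrogen in a singlet carbene.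

H6 is the hydrogen that shifts, from C6 to C7. The H6-C6 bond breaks and the H6-C7 bond forms. C6-C7, a single bond in the reactant, rises to a double bond. These are the three bonds that change: the carbon-chlorine bond, the bond from C6 to the ring and the ring bonds stay as drawn. Reactant and product are isomers, and neither carries a formal charge. The product `Cl/[CH:7]=[CH:6]\C1CCC1` has its new double bond between C6 and C7; C7 now bears chlorine and the former H6, C6 bears its remaining hydrogen and the cyclobutyl group, and the chlorine and the cyclobutyl group are drawn cis across the double bond.

Gas phase, electronic energies, barriers from the reactant at its lowest located minimum; the geometries come from B3LYP-D3(BJ)/def2-SVP. From B3LYP-D3(BJ)/def2-SVP to ωB97M-V/def2-TZVP this step's barrier goes from 8.6 kcal/mol to 8.0 kcal/mol: by -0.6 kcal/mol. The 117 steps of its class computed alike show +0.8 kcal/mol in the median for that change, eight of ten between -0.7 kcal/mol and +2.2 kcal/mol: this step lies inside that span. A next step of this class computed alike: its barrier at B3LYP-D3(BJ)/def2-SVP plus the class's median, give or take 1.5 kcal/mol, is what to expect at ωB97M-V/def2-TZVP: it held in eight of ten or more of these steps. For this step too the sum came within the allowance: 9.4 kcal/mol, 1.4 kcal/mol from its barrier at ωB97M-V/def2-TZVP; taken as it is, the barrier at B3LYP-D3(BJ)/def2-SVP misses that at ωB97M-V/def2-TZVP by 0.6 kcal/mol; this step is one of the 117 steps counted.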